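`COC[N:5]([CH:9]=[O:3])[Si:2](C)(C)C>>COC/[N:5]=[CH:9]/[O:3][Si:2](C)(C)C`

`C[Si:2](C)(C)[N:5](c1ccc(C#N)cc1)[CH:9]=[O:3]>>C[Si:2](C)(C)[O:3]/[CH:9]=[N:5]/c1ccc(C#N)cc1`

The two reactions shown share their class: either one, taken from left to right as drawn, is a 1,3-shift of a silyl group from nitrogen to oxygen.

The single change between the two reactions is the group on N5: a methoxymethyl group in the methoxymethyl member, a 4-cyanophenyl group in the 4-cyanophenyl member. The left-hand side of each reaction is a formamide whose nitrogen N5 carries three groups: the varied group, the trimethylsilyl group through Si2, and the formyl carbon C9, which has its double bond to O3. The right-hand side is a molecule in which the trimethylsilyl group stands on O3 through Si2, C9 is bonded to O3 by a single bond and to N5 by a double bond, and N5 has two neighbours, C9 and the varied group. The bond that the right-hand side has and the left-hand side has not is Si2-O3; the bond that is gone is Si2-N5. Between the two sides, N5-C9 rises to a double bond and C9-O3 drops to a single bond. The varied group is attached directly to N5 on the left-hand side and on the right-hand side, on an atom whose bonds change. In the methoxymethyl member its attaching atom is a methylene carbon, which carries the ether oxygen. In the 4-cyanophenyl member its attaching atom is a ring carbon, and the cyano group stands para to that carbon.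

Either member's reaction energy is a difference between the reactant and the product, each at its lowest located minimum: right-hand side less left-hand side; which member has the lower, that is the more negative, reaction energy is said only for differences above 1.0 kcal/mol; gas phase and electronic energy are common to the four reaction energies; structures are not part of the comparison: reactants and products are those optimised at B3LYP-D3(BJ)/def2-SVP for both levels.

The methoxymethyl member has a reaction energy of 4.4 kcal/mol at B3LYP/def2-SVP, the 4-cyanophenyl member one of -2.8 kcal/mol: a difference of 7.2 kcal/mol, and the 4-cyanophenyl member lies lower.

At B3LYP-D3(BJ)/def2-SVP the methoxymethyl member shows a reaction energy of 7.7 kcal/mol, the 4-cyanophenyl member one of 0.9 kcal/mol: a difference of 6.8 kcal/mol, and the 4-cyanophenyl member lies lower.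

The 4-cyanophenyl member's reaction energy less the methoxymethyl member's equals the energy of an exchange on paper, in which the 4-cyanophenyl member's reaction runs forwards and the methoxymethyl member's backwards.

Between B3LYP/def2-SVP and B3LYP-D3(BJ)/def2-SVP the shifts in reaction energy are +3.3 kcal/mol for the methoxymethyl member, +3.7 kcal/mol for the 4-cyanophenyl member; the difference between the two changes by 0.4 kcal/mol, from -7.2 kcal/mol to -6.8 kcal/mol.

For this class the count runs over 244 pairs, which draw on 171 reactions: the median shift of a reaction energy is 1.9 kcal/mol in size, the median change of a difference 0.2 kcal/mol; eight in ten differences change by 0.5 kcal/mol or less; of 115 pairs with a lower member at B3LYP/def2-SVP, that member is still the lower at B3LYP-D3(BJ)/def2-SVP in 104, the other one in none, and the call is too close in 11; this pair was itself counted for the class.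

Looking ahead to the next pair of this class, take the difference as it stands at B3LYP/def2-SVP and use that value at B3LYP-D3(BJ)/def2-SVP: eight pairs out of ten stay within 0.5 kcal/mol; of the 115 ranked pairs the ranking survives in 104; single reaction energies are shifted at least twice as much, 1.9 kcal/mol against 0.2 kcal/mol in the median; what is measured is the change of level, not the error of either level.

This pair's own difference changes by 0.4 kcal/mol between the two settings, within the rule's 0.5 kcal/mol; the 4-cyanophenyl member stays the lower member, at B3LYP/def2-SVP and at B3LYP-D3(BJ)/def2-SVP.

How often such an estimate holds was counted on some computed cases of the class; for further cases it may hold less often.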